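`C/[CH:7]=[CH:6]/O.C[NH:9][CH:5]=O`

Which bonds have to be made and broken at C5, C6, C7 and N9 in `C/[CH:7]=[CH:6]/O.C[NH:9][CH:5]=O>>C[CH:7]([CH:6](O)[CH:5]=O)[NH:9]C`, and how high is the barrier of this step? The bonds that change in this step: a carbon-carbon bond forms, a carbon-nitrogen bond forms, a carbon-nitrogen bond breaks and a carbon-carbon double bond becomes a single bond; the members of its class, steps that start from two molecules, drawn from a public data set and recomputed here, share this pattern. Membership goes by the changing bonds and by which of them share an atom, not by what else the molecules bear; the largest member has 10 non-hydrogen atoms. C5-C6 and N9-C7 are the new bonds, N9-C5 breaks, and C6-C7 drops to a single bond. One reactant, `C/[CH:7]=[CH:6]/O`, is an enol: C6 bears the hydroxyl group and one hydrogen, C7 bears a methyl group and one hydrogen, and the methyl and hydroxyl groups stand trans across the double bond as drawn. The other reactant, `C[NH:9][CH:5]=O`, is an amide: N9 bears a methyl group and one hydrogen, and C5 bears one hydrogen and a doubly bonded oxygen. At the saddle point the reacting atoms form a ring of four atoms, running C5, C6, C7, N9 and back to C5. In the product `C[CH:7]([CH:6](O)[CH:5]=O)[NH:9]C`, the two enol carbons stand between C5 and N9: C5 is the carbon of an aldehyde group attached to C6, C6 is a saturated carbon bearing the hydroxyl group, and C7 is a saturated carbon bearing a methyl group and the methylamino group through N9. Barriers from the separated molecules, in electronic energy, in the gas phase, on geometries optimised at B3LYP-D3(BJ)/def2-SVP. This step's barrier reads 55.4 kcal/mol at B3LYP-D3(BJ)/def2-SVP and 57.9 kcal/mol at ωB97M-V/def2-TZVP, a move by +2.5 kcal/mol. For that change the class's median is +3.7 kcal/mol over 217 steps computed alike; eight of ten lie between +2.1 kcal/mol and +5.5 kcal/mol; this step lies inside that span. For a next step of this class computed alike, add the class's median to its barrier at B3LYP-D3(BJ)/def2-SVP and allow 1.8 kcal/mol either way for the barrier at ωB97M-V/def2-TZVP: in the class itself that held for eight of ten or more of the steps. For this step the sum of 55.4 kcal/mol and the median is 59.1 kcal/mol; the barrier at ωB97M-V/def2-TZVP is 57.9 kcal/mol, 1.2 kcal/mol away, within the allowance; without the median the distance is 2.5 kcal/mol. This step belongs to the 217 steps counted.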